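The methoxy member: `CO[C:11]1=[C:10](C)[C@@:3]2(F)[C:1](=O)[O:4][C@@H:2]1[CH:5]=[CH:6]2>>O=[C:1]=[O:4].CO[c:11]1[cH:2][cH:5][cH:6][c:3](F)[c:10]1C`. The methylthio member: `CS[C:11]1=[C:10](C)[C@:3]2(F)[C:1](=O)[O:4][C@H:2]1[CH:5]=[CH:6]2>>O=[C:1]=[O:4].CS[c:11]1[cH:2][cH:5][cH:6][c:3](F)[c:10]1C`.

The two reactions shown share their class: either one, taken from left to right as drawn, is a retro-Diels-Alder loss of carbon dioxide from the bicyclic adduct of a 2-pyrone and an alkyne.

In both members the left-hand side is one molecule with the same skeleton: the bridgehead atoms C2 and C3 are linked by three bridges of two atoms each, namely the lactone unit O4-C1, with its carbonyl oxygen on C1, and the two carbon-carbon double bonds C6-C5 and C10-C11. C3 carries fluorine, C10 a methyl group. The right-hand side of both members is two molecules: carbon dioxide, made of C1, O4 and the carbonyl oxygen, and a substituted benzene ring made of C2, C3, C5, C6, C10 and C11. Two bonds are gone, C3-C1 and C2-O4, and no bond joins a new pair of atoms. O4-C1 rises to a double bond. C3-C6, C3-C10, C5-C2 and C2-C11 gain double-bond character, while C6-C5 and C10-C11, double on the left-hand side, are bonds of the benzene ring on the right-hand side. The one changed group stands on C11: the methoxy member has a methoxy group there, bound through oxygen, and the methylthio member a methylthio group, bound through sulfur. On both sides C11 is next to C2, an end of the broken C2-O4 bond, and C3, the end of the broken C3-C1 bond, lies two bonds from C11 through C10.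

The reaction energies compared come from the single level B3LYP-D3(BJ)/def2-SVP, for the gas phase; the structures of reactants and products were optimised once, at B3LYP-D3(BJ)/def2-SVP, and their harmonic frequencies come from that level too; reaction energies are ranked with their signs, the more negative being the lower, and not ranked at 1.0 kcal/mol or less apart; both reaction energies are defined alike: the difference between the separate, relaxed molecules of the two sides, with the left-hand side subtracted; the conditions behind a free energy are an ideal gas at 1 atm for each molecule, and 298.15 K; one molecule ends as two in both reactions: translation and rotation are gained at the cost of vibration, a gain of entropy that the free energy counts and the electronic energy does not.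

The methoxy member's reaction energy in electronic energy amounts to -53.8 kcal/mol, the methylthio member's to -48.4 kcal/mol, so that the methoxy member lies 5.4 kcal/mol lower.

Taken in free energy, the reaction energy is -66.5 kcal/mol in the methoxy member's case and -61.2 kcal/mol in the methylthio member's; the two differ by 5.3 kcal/mol, with the methoxy member the lower.

The difference, the methylthio member's reaction energy less the methoxy member's, is itself a reaction energy: that of a formal exchange, the methylthio member's reaction run forwards and the methoxy member's run backwards.

The shifts from electronic energy to free energy are -12.7 kcal/mol (the methoxy member) and -12.8 kcal/mol (the methylthio member); with its sign, the difference is +5.4 kcal/mol before and +5.3 kcal/mol after the change, 0.1 kcal/mol apart.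

For this class the count runs over 326 pairs, which draw on 245 reactions: a pair's difference changes by a median of 0.4 kcal/mol, against 13.4 kcal/mol for a reaction energy alone, both as sizes; in eight pairs out of ten the change is 0.8 kcal/mol or less; ranking is possible in electronic energy for 247 pairs: in free energy the ranking comes out the same in 213, opposite in none, too close to call in 34; this pair was itself counted.

If a further pair from the class is to be judged, no correction is applied: the difference in electronic energy is taken over in free energy, and eight times out of ten that misses by 0.8 kcal/mol or less; of the 247 ranked pairs the ranking survives in 213; the 0.4 kcal/mol of a difference compares with 13.4 kcal/mol for a reaction energy on its own: at least double; the counts compare one setting with the other and give no verdict on the harmonic treatment.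

The rule, applied to this pair, misses by 0.1 kcal/mol, within the 0.8 kcal/mol allowed; in electronic energy as in free energy, the lower reaction energy belongs to the methoxy member.

How often such an estimate holds was counted on some computed cases of the class; for further cases it may hold less often.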